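Notes to self on `C[CH:9]=[O:2].C[C:8]#[C:7]N>>C[C:8]1=[C:7](N)[C@H:9](C)[O:2]1`. Start with what sits where. In the aldehyde `C[CH:9]=[O:2]`, C9 carries a methyl group and a hydrogen and is double-bonded to O2. In the alkyne `C[C:8]#[C:7]N`, C7 carries the amino group and C8 carries a methyl group. The product `C[C:8]1=[C:7](N)[C@H:9](C)[O:2]1` is a four-membered ring holding one oxygen and one carbon-carbon double bond. To get there, C9-C7 forms and O2-C8 forms. C9-O2 drops to a single bond, and C7-C8 drops to a double bond. The reacting atoms form a ring of four atoms at the transition state.

What would one expect from the drawings alone? The forecaster reasoned that the amino group pushes electron density through the triple bond toward C8, so that C7 should be the end able to carry positive charge. The forecaster judged that joining O2 to C8 and C9 to C7 is the mismatched pairing of the two partners, so the barrier was expected to exceed that of a matched polar addition. On the sequence, the forecaster argued that joining O2 to C8 would leave developing positive charge on C7, where the nitrogen lone pair could take care of it. Making C9-C7 the opening move would, it reasoned, put that charge on C8, away from nitrogen. It therefore expected O2-C8 to change before C9-C7. The forecaster pictured a path in two stages through its single transition state. The forecaster thought that the transition state should be central.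

Now the calculation. Conventions, said one time only: barriers are counted from the complex of the two partners; unless something else is named they are given in electronic energy, in the gas phase, at B3LYP-D3(BJ)/def2-SVP. Also, the bond orders are of Wiberg's kind, in the IAO basis.

How high is the top of the path? For the climb the computed result is a barrier of 56.7 kcal/mol in electronic energy above the complex of the two partners at B3LYP-D3(BJ)/def2-SVP in the gas phase. Single points on the same geometries give a barrier of 56.6 kcal/mol in electronic energy above the complex of the two partners at ωB97M-V/def2-TZVP//B3LYP-D3(BJ)/def2-SVP in the gas phase. On the height: the blind forecast of 36.0 kcal/mol for the barrier in electronic energy above the complex of the two partners at B3LYP-D3(BJ)/def2-SVP in the gas phase lies 20.7 kcal/mol under the calculated value.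

Where along the bond changes does that top sit? The transition state lies at 39% of the stretch of the path in which the bonds change. As to its position, the blind forecast that the transition state would be central does not hold: judged by how far the bond changes have come, the transition state is early.

Next, look at the two new contacts just past the top, checking both lengths and both bond orders: at 48% of the stretch of the path in which the bonds change the electronic energy at B3LYP-D3(BJ)/def2-SVP in the gas phase is 53.0 kcal/mol above the complex of the two partners, with C9-C7 at 1.81 Å (bond order 0.66), O2-C8 at 2.05 Å (0.41).

What about the sequence of the two new bonds? The blind forecast that O2-C8 would change before C9-C7 along the path is one the numbers lean against: they put C9-C7 ahead, though not by enough on every measure for a firm call.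

Then the shape of the whole path. The forecast that the path would run in two stages does not hold: the path runs in one stage.

Finally the product end, where the thing to check is how the ring bonds stand and where the energy has landed: at 99% of the stretch of the path in which the bonds change the electronic energy at B3LYP-D3(BJ)/def2-SVP in the gas phase is 2.5 kcal/mol below the complex of the two partners, with C9-C7 at 1.54 Å (bond order 0.96), O2-C8 at 1.56 Å (0.89).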